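`CN(C)C(=O)[C:3]1=[C:6](C)[CH2:5][S:9](=O)(=O)[CH2:4]1`

The forecaster judged the step to be a retro-cheletropic extrusion of sulfur dioxide from a five-membered ring, and it pictured C4 and C5 as the two ends of a new conjugated diene. In `C[C:6]1=[C:3](C(=O)N(C)C)[CH2:4][S:9](=O)(=O)[CH2:5]1` the ring holds five atoms: S9 with its two oxygens, the methylene carbons C4 and C5 on either side of S9, and the alkene carbons C3 and C6. The dimethylamide group stands on C3 and a methyl group on C6. The bonds C4-S9 and C5-S9 break, C4-C3 and C6-C5 rise to double bonds, and C3-C6 drops to a single bond. The products are the diene `C=C(C)C(=C)C(=O)N(C)C` and sulfur dioxide, `O=S=O`.

The forecaster reasoned that the groups on C3 and C6 would leave the carbons that lose sulfur without direct stabilization. It expected the barrier to stay near the value common to this ring type for that reason. The forecaster assumed that the parent ring would pass through a roughly symmetric transition state, with both carbon-sulfur bonds stretched past their normal length. It reasoned, probably mistakenly, that the amide on C3 would let negative character developing at C4 spread into the C3-C6 pi system; the amide stands on the middle carbon of that allyl unit, where it cannot take up the charge by conjugation. On the forecaster's premise, C4-S9 should be stretched slightly further, and C5-S9 should stay somewhat shorter. The forecaster concluded that partly broken carbon-sulfur bonds and a partly formed diene would put the transition state about midway along the path, a central one.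

What follows is electronic energy at ωB97M-V/def2-TZVP on geometries from B3LYP-D3(BJ)/def2-SVP in the gas phase wherever nothing else is named, with each barrier counted from the minimum at the reactant end of the path. The path runs in one stage. How high is the climb? The climb to the saddle point comes out as a barrier of 35.4 kcal/mol in electronic energy above the minimum at the reactant end of the path at ωB97M-V/def2-TZVP//B3LYP-D3(BJ)/def2-SVP in the gas phase. The blind forecast of 34.0 kcal/mol for the barrier in electronic energy above the minimum at the reactant end of the path at ωB97M-V/def2-TZVP//B3LYP-D3(BJ)/def2-SVP in the gas phase was 1.4 kcal/mol too low, which counts as a hit. The step as a whole ends with a reaction energy in electronic energy between the minima at the two ends of the path at ωB97M-V/def2-TZVP//B3LYP-D3(BJ)/def2-SVP in the gas phase that comes to 16.6 kcal/mol.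

What happens to the two carbon-sulfur bonds on the way up? The ring starts from a C4-S9 distance of 1.83 Å at the reactant end of the path and a C5-S9 distance of 1.84 Å. The optimised transition state has a C4-S9 distance of 2.47 Å at the transition state. The forecast of 2.45 Å for C4-S9 was 0.02 Å too short, which counts as a hit. The other carbon-sulfur bond comes in at a C5-S9 distance of 2.14 Å. The forecast of 2.35 Å for C5-S9 was 0.21 Å too long.

How much bonding is left at that point, and how much has the carbon frame taken up? The bond orders are of Wiberg's kind, in the IAO basis and the charges are IAO charges, at B3LYP-D3(BJ)/def2-SVP. The bonds to sulfur keep a C4-S9 bond order of 0.28 at the transition state and a C5-S9 bond order of 0.45. The carbon frame shows a C4-C3 bond order of 1.42, a C6-C5 bond order of 1.30 and a C3-C6 bond order of 1.41. At sulfur the comparison sets S9 with a charge of 1.92 e at the reactant end of the path beside S9 with a charge of 1.51 e at the transition state. Expressed as progress, C4-S9 stands at 64% of its change in bond order, and C5-S9 stands at 42% of its change in bond order. The two breaking bonds have made 53% of their change in bond order on average. The blind forecast that the transition state would be central holds: the transition state is central.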